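Start with the drawing, and with what sits on the reacting atoms: `CC[S:1]([CH2:4][CH3:2])=[N:6]S(=O)(=O)c1ccc(Br)cc1>>[CH2:2]=[CH2:4].CC[S:1][NH:6]S(=O)(=O)c1ccc(Br)cc1`. What does the sulfur carry? S1 bears two ethyl groups and a double bond to N6. And the nitrogen? N6 bears a sulfonyl group, and that sulfonyl group stands on a benzene ring with a bromine at the opposite ring position.

As drawn, from left to right, this step is a syn elimination of a sulfilimine over five centres, the nitrogen taking the beta hydrogen, giving an alkene and a sulfenamide.

Which atoms do you watch? In the labelled ethyl group, C4 is the methylene carbon bonded to S1, and C2 is the methyl carbon, which holds H2. Now read along the reacting atoms: N6, S1, C4, C2, H2, each bonded to the next as drawn. The two ends of that chain, N6 and H2, are the atoms that join. What has to change? Two bonds break and one forms. H2-C2 breaks, C4-S1 breaks, and H2-N6 forms. C2-C4, a single bond in the reactant, rises to a double bond. What do you get? You get two molecules. One is ethene, `[CH2:2]=[CH2:4]`, built from C2 and C4, each now a methylene end. The other is `CC[S:1][NH:6]S(=O)(=O)c1ccc(Br)cc1`, in which S1 bears one ethyl group and a single bond to N6, and N6 bears the former H2 beside its sulfonyl group.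

Both barriers are electronic energies in the gas phase, counted from the reactant at its lowest located minimum, on geometries from B3LYP-D3(BJ)/def2-SVP. Between B3LYP/def2-SVP and B3LYP-D3(BJ)/def2-SVP this step's barrier moves by +0.8 kcal/mol: from 22.6 kcal/mol to 23.4 kcal/mol. Its class, 95 steps computed alike, has a median of 0.0 kcal/mol for that change, with eight of ten from -0.8 kcal/mol to +0.8 kcal/mol: this step lies at the upper edge of that span. In the median the class hardly moves, by 0.0 kcal/mol: what matters is the allowance; for a next step computed alike, put the B3LYP-D3(BJ)/def2-SVP barrier at the B3LYP/def2-SVP barrier plus the class's median, allowance 0.8 kcal/mol: eight of ten or more of the steps counted came within the allowance. Before anything is added, this step's two barriers stand 0.8 kcal/mol apart; the sum comes to 22.6 kcal/mol with the median, 0.8 kcal/mol away: within the allowance. This step is one of the 95 steps counted. B3LYP-D3(BJ)/def2-SVP puts this step's barrier too low: on the same geometries ωB97M-V/def2-TZVP gives 35.1 kcal/mol.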